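`c1cccc2c1c([C:3](=[CH2:9])c1cc(OC)nc(OC)c1)cn2C.C[C:2](C)C`

How close do C9 and C2 stand at the transition state of this step, and how high is its barrier? Here is the step as drawn: `c1cccc2c1c([C:3](=[CH2:9])c1cc(OC)nc(OC)c1)cn2C.C[C:2](C)C>>C[C:2](C)([CH2:9][C:3](c1c2ccccc2n(c1)C)c1cc(nc(c1)OC)OC)C`. What happens here is an addition of a carbon radical at the methylene carbon of a vinyl arene.

Read the drawing before anything else. In the substrate, C3 and C9 share a double bond. C9 is a methylene end with two hydrogens, while C3 carries two rings: an indole with a methyl group on its nitrogen, and a pyridine with two methoxy groups. In the tert-butyl radical, C2 is the radical carbon and holds three methyl groups. What has to change? One bond forms, C9-C2. C9-C3 drops to a single bond. In the product, C3 is the radical centre and keeps both its rings.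

Two questions are open now. How far apart are C9 and C2 at the saddle, and how much has C9-C3 stretched there? Begin with the double bond, where the computation shows C9-C3 measuring 1.33 Å at the reactant end. Now the transition state: the optimised structure shows C9-C2 measuring 2.37 Å in the transition structure and a C9-C3 distance of 1.36 Å at the saddle point. And on the other side of the barrier? There you find C9-C2 of length 1.55 Å in the path's last minimum and a C9-C3 distance of 1.50 Å in the path's last minimum.

Now for the energies. The origin of both energies and geometries is OrbMol v2, which is a neural network potential. For everything that comes next, the scale is gas-phase electronic energy, from the complex of both partners. How high is the climb? The computation returns a barrier that comes to 4.2 kcal/mol. And where does the step finish? You are left with a reaction energy of -30.0 kcal/mol from one end of the path to the other. Only one starting arrangement and conformer of the partners was followed. The potential aims to copy ωB97M-V in def2-TZVPD.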